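`C[B:7](C)[C@H:4]1[CH:9]=[CH:8][CH:1]=[C:3]1C1CC1>>C[B:7](C)[C@@H:9]1[CH:4]=[C:3](C2CC2)[CH:1]=[CH:8]1`

`C[B:7](C)[C@H:4]1[CH:9]=[CH:8][CH:1]=[C:3]1c1cc(F)cc(F)c1>>C[B:7](C)[C@@H:9]1[CH:4]=[C:3](c2cc(F)cc(F)c2)[CH:1]=[CH:8]1`

The two reactions drawn here belong to one class: read from left to right, each is a [1,5]-sigmatropic shift of a boryl group around a cyclopentadiene ring.

Same in both: a ring of five carbons carrying a dimethylboryl group, labelled alike in the two reactions. That is the frame to keep in mind. In each reactant, B7 carries its two methyl groups and is bonded to C4, the one saturated ring carbon, which also has a hydrogen. Going round the ring from C4, I meet C9, C8, C1 and C3, then C4 again, with C9-C8 and C1-C3 drawn as the double bonds.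

The bond change is also shared: B7-C9 forms and B7-C4 breaks, so the boron ends up on the ring neighbour C9. Inside the ring, C4-C3 rises to a double bond and C8-C1 rises to a double bond. C9-C8 drops to a single bond and C1-C3 drops to a single bond.

The one thing changed is the group on C3: a cyclopropyl ring in the cyclopropyl member, a 3,5-difluorophenyl ring in the 3,5-difluorophenyl member. C3 has no bond to boron at either end. It is the direct neighbour of C4, the carbon B7 departs from, and two bonds from C9, the carbon that takes B7 up.

Each product is an isomer of its reactant: a dimethylboryl cyclopentadiene with C9 as the saturated ring carbon, and with C4 standing between C9 and C3, which still carries the changed group.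

Which barrier is the lower is said only for gaps over 1.0 kcal/mol; both kinds of energy are computed on one set of geometries, optimised at B3LYP-D3(BJ)/def2-SVP, with the harmonic frequencies from there; the two barriers have the same kind of zero: the reactant at its lowest located minimum; the level B3LYP-D3(BJ)/def2-SVP and the gas phase apply to every barrier here; for the free energies every molecule counts as an ideal gas at 1 atm and 298.15 K.

In electronic energy one finds a barrier of 3.6 kcal/mol for the cyclopropyl member and of 5.2 kcal/mol for the 3,5-difluorophenyl member; the cyclopropyl member's is the lower by 1.6 kcal/mol.

The barriers in free energy are 4.2 kcal/mol for the cyclopropyl member and 5.9 kcal/mol for the 3,5-difluorophenyl member; the gap is 1.7 kcal/mol, and the lower barrier is the cyclopropyl member's.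

With the change of the kind of energy the cyclopropyl member's barrier moves by +0.6 kcal/mol and the 3,5-difluorophenyl member's by +0.7 kcal/mol; taken as the 3,5-difluorophenyl member's barrier less the cyclopropyl member's, the gap is +1.6 kcal/mol in electronic energy and +1.7 kcal/mol in free energy, a move of 0.1 kcal/mol.

For the 71 pairs counted in this class, which 53 reactions make up, barriers move by 0.6 kcal/mol in the median, gaps by 0.3 kcal/mol, each taken without its sign; in eight of ten pairs the gap moves by 0.7 kcal/mol at most; 45 of the pairs have a gap that is called in electronic energy: in free energy the order is kept in 36 of these, turned round in none and too close to call in 9; this pair is among those counted.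

If a further pair of this class is in question, the gap in free energy is estimated as the gap in electronic energy, plus or minus 0.7 kcal/mol in eight cases of ten; the barriers themselves move at least twice as far: 0.6 kcal/mol in the median against 0.3 kcal/mol; none of these numbers says how accurate the harmonic treatment is.

With 0.1 kcal/mol, the move of this pair's gap lies within the allowance of 0.7 kcal/mol; the cyclopropyl member has the lower barrier in electronic energy and in free energy alike: the order holds.

How often such an estimate holds was counted on some computed cases of the class; for further cases it may hold less often.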